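`C[C:4]1=[CH:3][CH2:10][C:5](c2ccoc2)=[CH:6][CH2:1]1`

The reacting carbons C10 and C1 are ring methylene groups, and each has a substituted ring neighbour: C5, next to C10, bears a furan ring, and C4, next to C1, bears a methyl group, in the step drawn as `C[C:4]1=[CH:3][CH2:10][C:5](c2ccoc2)=[CH:6][CH2:1]1>>C[c:4]1[cH:3][cH:10][c:5](-c2ccoc2)[cH:6][cH:1]1.[H][H]`. The step drawn here, read from left to right, is a loss of dihydrogen from a cyclohexa-1,4-diene to an arene. The left side is one molecule, `C[C:4]1=[CH:3][CH2:10][C:5](c2ccoc2)=[CH:6][CH2:1]1`, built on a six-membered carbocycle with two drawn double bonds, C3-C4 and C6-C5. The furan ring is joined to C5 through a carbon beta to the ring oxygen. C3 and C6 each carry one hydrogen and no substituent; C3 stands between C10 and C4, and C6 between C1 and C5. The right side holds two molecules: the arene `C[c:4]1[cH:3][cH:10][c:5](-c2ccoc2)[cH:6][cH:1]1`, a benzene ring with the methyl group on C4 and the furan ring para to it on C5, and dihydrogen, `[H][H]`. The bonds H10-C10 and C1-H1 break, and the new bond is H10-H1, which joins one hydrogen from each methylene group. On the product side, C10 and C1 each bear one hydrogen. The ring bonds C10-C3, C10-C5, C4-C1 and C1-C6 gain double-bond character. One set of geometries, optimised at B3LYP-D3(BJ)/def2-SVP, serves both levels; the comparison is of electronic energies in the gas phase; each reaction energy is taken between the separate, relaxed molecules of the two sides. At B3LYP-D3(BJ)/def2-SVP this step's reaction energy is 1.1 kcal/mol; at B3LYP-D3(BJ)/def2-TZVP it is -0.8 kcal/mol: the reaction energy shifts by -1.9 kcal/mol; so the reaction energy changes sign with the level. Within the class, over 117 counted steps, the same change of level shifts the reaction energy by -1.9 kcal/mol in the median, by -2.1 kcal/mol to -1.6 kcal/mol in eight of ten; this step is among those counted and lies inside that span. With a further step of this class in hand, take 1.9 kcal/mol off its reaction energy at B3LYP-D3(BJ)/def2-SVP to estimate the one at B3LYP-D3(BJ)/def2-TZVP, with a margin of 0.3 kcal/mol, that span's farthest reach from its median; the margin tells how well the one level can stand in for the other in this class, not how accurate either is. On this step 1.1 kcal/mol less 1.9 kcal/mol gives -0.8 kcal/mol, which is the value computed at B3LYP-D3(BJ)/def2-TZVP to the tenth. On the same geometries the more reliable ωB97M-V/def2-TZVP gives this step a reaction energy of +3.6 kcal/mol. In electronic energy the step is therefore uphill, not downhill.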